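Start with what the forecaster could see: the two structures, the bonds that change, the level, the medium and the question asked. What it could not see was any number from the calculation. You get the same view now: `Fc1c(F)c(F)c([N:3]=[N+:9]=[N-:2])c(F)c1F.CS(=O)(=O)[C:1](C)=[CH2:7]>>CS(=O)(=O)[C@:1]1(C)[N:3](c2c(F)c(F)c(F)c(F)c2F)[N:9]=[N:2][CH2:7]1`. As drawn, from left to right, this step is a 1,3-dipolar cycloaddition of an azide to an alkene. Partner A is `[N-:2]=[N+:9]=[N:3]c1c(F)c(F)c(F)c(F)c1F`, which bears N2, N3 and N9, and partner B is `[CH2:7]=[C:1](C)S(C)(=O)=O`, which bears C1 and C7.

Read the drawing with me. On partner A, N3 carries the pentafluorophenyl ring, N9 stands in the middle of the chain and N2 is the terminal nitrogen. On partner B, C1 carries a methyl group and a methylsulfonyl group, and C7 is the methylene end of the double bond. Two bonds form, N3-C1 and N2-C7, and a ring of five atoms closes. C1-C7 drops to a single bond, and so does N3-N9.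

What would you reason from this alone? The forecaster reasoned that the sulfonyl group should make C7 the electrophilic end of the alkene. It mistook N2 for the nucleophilic end, which in an azide is the substituted nitrogen, here N3, and reasoned that N2-C7 would therefore be the leading pairing. The forecaster expected N3-C1 to stay the longer bond at the transition state, with a substituted carbon at one end and an aryl-bearing nitrogen at the other. For the barrier, still taking N2 for the nucleophilic end, the forecaster thought that the pentafluorophenyl ring would pull electron density from the azide and weaken the attack of N2 on the alkene. It argued that the N3-C1 end would add a further penalty. The forecaster assumed that both forming bonds would still be long at the saddle point, with the ring partly formed. It concluded that the transition state would be central.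

Now the calculation. What does the path look like? The path runs in one stage. Which lengths should you check? Take the bond at the methylene end: the optimised structure has N2-C7 measuring 1.99 Å at the transition state. The forecast of 2.12 Å for N2-C7 is 0.13 Å longer than the calculated value and counts as a hit. Move to the carbon with the two substituents, where the saddle point shows N3-C1 measuring 2.18 Å. The forecast of 2.45 Å for N3-C1 is 0.27 Å longer than the calculated value. For scale, the closed ring has N2-C7 measuring 1.47 Å at the product end of the path and N3-C1 measuring 1.46 Å.

How far have these bonds come by then? By bond order is meant the Wiberg bond order in the IAO basis, by charge the IAO charge, at B3LYP-D3(BJ)/def2-SVP. The forming pair stands at an N2-C7 bond order of 0.46 at the transition state and an N3-C1 bond order of 0.31. And the bonds the partners brought with them? Here the structure shows an N3-N9 bond order of 1.37, a C1-C7 bond order of 1.47 and an N2-N9 bond order of 2.07. Put as progress, N2-C7 has covered 46% of the way to its product bond order, and N3-C1 has covered 32% of the way to its product bond order. The two forming bonds have made 39% of their change in bond order on average. The blind forecast that the transition state would be central does not hold: this is an early transition state.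

That leaves the energy. What follows is enthalpy at B3LYP-D3(BJ)/def2-TZVP on geometries from B3LYP-D3(BJ)/def2-SVP in the gas phase, with each barrier counted from the separated molecules, wherever nothing else is named. Across the whole step, from one side of the arrow to the other, you have a reaction energy of -19.4 kcal/mol in enthalpy between the separate, relaxed molecules of the two sides at B3LYP-D3(BJ)/def2-TZVP//B3LYP-D3(BJ)/def2-SVP in the gas phase. What does the climb consist of? Split the saddle point into its two distorted partners. The 23.2 kcal/mol of electronic energy to distort partner A, the 10.9 kcal/mol of electronic energy to distort partner B and the electronic interaction energy of -29.0 kcal/mol between them add up to the barrier of 5.1 kcal/mol in electronic energy above the separated molecules at B3LYP-D3(BJ)/def2-SVP in the gas phase. And how high does the barrier come out when you change the method? On the geometries optimised at B3LYP-D3(BJ)/def2-SVP, the saddle point's and those of the minima on both sides, the barrier in enthalpy above the separated molecules in the gas phase comes to 5.7 kcal/mol at B3LYP-D3(BJ)/def2-SVP, 18.2 kcal/mol at B3LYP/6-31G(d), 11.1 kcal/mol at M06-2X/6-31G(d), 6.0 kcal/mol at PBE0-D3(BJ)/def2-SVP and 13.0 kcal/mol at B3LYP-D3(BJ)/def2-TZVP. The blind forecast of 20.5 kcal/mol for the barrier in enthalpy above the separated molecules at B3LYP-D3(BJ)/def2-TZVP//B3LYP-D3(BJ)/def2-SVP in the gas phase lies 7.5 kcal/mol over the calculated value. On the same geometries the more reliable ωB97M-V/def2-TZVP gives this step a reaction energy of -29.4 kcal/mol in enthalpy.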